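Study note, one ring closure. Start at the reactant end of the path, with the open chain `C/[CH:5]=[CH:6]/[CH-:3][N+:4]#[C:8]C(F)F`. Read it from the left: a methyl group on C5, a double bond between C5 and C6, then C3 with one hydrogen and the formal minus charge, then N4 with the formal plus charge. N4 is joined by a triple bond to C8, and C8 carries the difluoromethyl group. Between C5 and C8 the chain runs through C6, C3 and N4.

The other side of the step is `C[C@H:5]1[CH:6]=[CH:3][N:4]=[C:8]1C(F)F`. That drawing holds a five-membered ring with one nitrogen in it. The ring atoms are C5, C6, C3, N4 and C8. C5 keeps its methyl group and C8 keeps its difluoromethyl group, and these two carbons are now neighbours in the ring. The formal charges are gone.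

As drawn, from left to right, this step is a 1,5-electrocyclisation of a C-vinyl nitrile ylide.

Reading the two drawings against each other: one bond forms, C8-C5, and none breaks. C6-C5 drops to a single bond. C3-C6 rises to a double bond. The nitrogen-carbon triple bond of the chain is drawn double in the ring. The drawings give no heights and no places on the path, and those have to come from the calculation, so I follow the atoms along it.

For these notes, here the level is B3LYP-D3(BJ)/def2-SVP in the gas phase, energies are told in electronic energy and a barrier is measured from the minimum at the reactant end of the path, save where something else is named. Also, bond orders are Wiberg bond orders in the IAO basis and charges are IAO charges.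

The pair to watch is C8 and C5, the atoms of the new bond. 1% into the stretch of the path in which the bonds change, the electronic energy at B3LYP-D3(BJ)/def2-SVP in the gas phase stands at 8.5 kcal/mol above the minimum at the reactant end of the path; C8-C5 is 2.79 Å long (bond order 0.12).

Where does the transition state lie? The transition state comes at 32% of the stretch of the path in which the bonds change.

How high does the path stand there? The calculation gives a barrier of 11.5 kcal/mol at B3LYP-D3(BJ)/def2-SVP in the gas phase, in electronic energy, above the minimum at the reactant end of the path. The same saddle point carries a barrier of 9.7 kcal/mol at ωB97M-V/def2-TZVP//B3LYP-D3(BJ)/def2-SVP in the gas phase, in electronic energy, above the minimum at the reactant end of the path.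

How far has C8-C5 come at that saddle point? At the transition state the forming bond stands at 23% of its change in bond order; under 40% counts as early and over 60% as late, so it is early; the per cent of the stretch measures something else, the place on the way. The path has a single stage.

At what place on the stretch is C8-C5 midway through its change? C8-C5 has made half of its change by 54% of the stretch of the path in which the bonds change.

Back to C8 and C5. 77% into the stretch of the path in which the bonds change, the electronic energy at B3LYP-D3(BJ)/def2-SVP in the gas phase stands at 5.2 kcal/mol below the minimum at the reactant end of the path; C8-C5 is 1.89 Å long (bond order 0.80).

The point at 77% of that stretch is not the path's end: its energy stands 36.4 kcal/mol above the minimum at the product end of the path. The step has a -41.6 kcal/mol reaction energy at B3LYP-D3(BJ)/def2-SVP in the gas phase, in electronic energy, between the minima at the two ends of the path. With the geometries unchanged, a better level, ωB97M-V/def2-TZVP, gives this step a reaction energy of -49.4 kcal/mol.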